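Bonds to make and break in `N/[CH:6]=[CH:3]\O.C=[CH:4][NH:2]N>>C=[CH:4][CH:3](O)[CH:6](N)[NH:2]N`: C4-C3 forms, N2-C6 forms, N2-C4 breaks. The steps of one class all share one pattern of changing bonds between the same elements; in this step a carbon-carbon bond forms, a carbon-nitrogen bond forms, a carbon-nitrogen bond breaks and a carbon-carbon double bond becomes a single bond; the members are steps that start from two molecules, taken from a public data set and computed anew. Membership goes by the changing bonds and by which of them share an atom, not by what else the molecules bear; the largest member has 10 non-hydrogen atoms.

One partner is a two-carbon alkene with a heteroatom on each end: C3 bears a hydroxyl group, C6 an amino group, each carbon has one hydrogen, and the two groups are drawn cis across the C3-C6 double bond. The other partner is a hydrazine carrying a vinyl group. N2 is the nitrogen joined to that vinyl group: it bears one hydrogen, the terminal amino nitrogen and C4. C4 is the inner vinyl carbon, with one hydrogen, double-bonded to a terminal methylene carbon that has no label. The reacting atoms C3, C4, N2 and C6 form a ring of four atoms at the saddle point. C3-C6 drops to a single bond. In the product, the new bonds put the vinyl group on C3, beside the hydroxyl group, and the hydrazine unit on C6, beside the amino group, which leaves C6 with two nitrogens.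

Geometries from B3LYP-D3(BJ)/def2-SVP; on them electronic energies in the gas phase, barriers from the separated molecules. From M06-2X/def2-TZVP to ωB97M-V/def2-TZVP this step's barrier goes from 56.0 kcal/mol to 54.7 kcal/mol: by -1.3 kcal/mol. That move has a median of -0.9 kcal/mol in its class (217 steps computed alike) and runs from -2.0 kcal/mol to +0.2 kcal/mol in eight of ten: this step lies inside that span. The class's median move, -0.9 kcal/mol, is smaller than the allowance, so it is the allowance that counts; for a next step of this class computed alike, add the class's median to its barrier at M06-2X/def2-TZVP and allow 1.1 kcal/mol either way for the barrier at ωB97M-V/def2-TZVP: eight of ten or more of the counted steps lay inside. This step's own two misses: 1.3 kcal/mol with nothing added, 0.4 kcal/mol with the median added (55.1 kcal/mol against 54.7 kcal/mol); the second is within the allowance. This step is itself among the 217 steps counted.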